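`ClC(Cl)(Cl)[C:5](=[NH:7])[O:8][CH2:4]/[CH:3]=[CH:9]/C1CCC1`

N7-C9 has to form and O8-C4 has to break in `ClC(Cl)(Cl)[C:5](=[NH:7])[O:8][CH2:4]/[CH:3]=[CH:9]/C1CCC1>>ClC(Cl)(Cl)[C:5]([NH:7][C@H:9](C1CCC1)[CH:3]=[CH2:4])=[O:8]`. As drawn, from left to right, this step is a [3,3]-sigmatropic rearrangement of an allylic imidate to an amide (the Overman type). Read along the chain of the reactant: N7 is bonded to C5, C5 to O8, O8 to C4, C4 to C3 and C3 to C9. The trichloromethyl group stays on C5 and the cyclobutane ring stays on C9. In the same step C5-O8 rises to a double bond, C4-C3 rises to a double bond, N7-C5 drops to a single bond and C3-C9 drops to a single bond. At the saddle point the calculation has these six atoms in a ring of chair shape.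

A synthetic chemist now asks two things. How high is that saddle point over the reactant? And when somebody quotes "the barrier", which number is meant?

What follows is electronic energy at ωB97M-V/def2-TZVP on geometries from B3LYP-D3(BJ)/def2-SVP in the gas phase wherever nothing else is named, with each barrier counted from the reactant at its lowest located minimum. The saddle point then comes with a barrier in electronic energy above the reactant at its lowest located minimum at ωB97M-V/def2-TZVP//B3LYP-D3(BJ)/def2-SVP in the gas phase that comes to 32.7 kcal/mol.

Now the thermal bookkeeping, one kind of energy at a time. With zero-point energy counted in, the step has a barrier in electronic energy with zero-point energy above the reactant at its lowest located minimum at ωB97M-V/def2-TZVP//B3LYP-D3(BJ)/def2-SVP in the gas phase that comes to 31.3 kcal/mol. Enthalpy is the next entry, and here the calculation has a barrier in enthalpy above the reactant at its lowest located minimum at ωB97M-V/def2-TZVP//B3LYP-D3(BJ)/def2-SVP in the gas phase that comes to 31.0 kcal/mol. Harmonic free energy enters as a barrier in free energy (harmonic, 1 atm) above the reactant at its lowest located minimum at ωB97M-V/def2-TZVP//B3LYP-D3(BJ)/def2-SVP in the gas phase that comes to 32.7 kcal/mol.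

The soft vibrations can get a treatment of their own. The treatment of low modes after Grimme gives each vibration an entropy between that of a harmonic oscillator and that of a free rotor, closer to the rotor the softer the vibration, and keeps zero-point energy and enthalpy harmonic. With that treatment the calculation arrives at a barrier in free energy (low modes after Grimme, 1 atm) above the reactant at its lowest located minimum at ωB97M-V/def2-TZVP//B3LYP-D3(BJ)/def2-SVP in the gas phase that comes to 32.0 kcal/mol.

The standard state is the last switch. The harmonic treatment then has a barrier in free energy (harmonic, 1 M) above the reactant at its lowest located minimum at ωB97M-V/def2-TZVP//B3LYP-D3(BJ)/def2-SVP in the gas phase that comes to 32.7 kcal/mol. The treatment of low modes then has a barrier in free energy (low modes after Grimme, 1 M) above the reactant at its lowest located minimum at ωB97M-V/def2-TZVP//B3LYP-D3(BJ)/def2-SVP in the gas phase that comes to 32.0 kcal/mol.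

From where is all this counted? Every barrier so far starts from the reactant at its lowest located minimum. The minimum at the reactant end of the path is a starting point of its own, and from it the calculation has a barrier in electronic energy above the minimum at the reactant end of the path at ωB97M-V/def2-TZVP//B3LYP-D3(BJ)/def2-SVP in the gas phase that comes to 32.7 kcal/mol.

The step ends in a reaction energy in electronic energy between the minima at the two ends of the path at ωB97M-V/def2-TZVP//B3LYP-D3(BJ)/def2-SVP in the gas phase that comes to -17.0 kcal/mol. Next comes a reaction energy in electronic energy between the minima at the two ends of the path at B3LYP-D3(BJ)/def2-SVP in the gas phase that comes to -18.1 kcal/mol.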